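`C[C-:3]([CH:8]=[CH2:6])[N+:5](C)=[CH2:4]>>C[C:3]1=[CH:8][CH2:6][CH2:4][N:5]1C`

`C[N+:5]([C-:3](c1ccccc1F)[CH:8]=[CH2:6])=[CH2:4]>>C[N:5]1[C:3](c2ccccc2F)=[CH:8][CH2:6][CH2:4]1`

The two reactions shown share their class: either one, taken from left to right as drawn, is a 1,5-electrocyclisation of a C-vinyl azomethine ylide.

One group separates the two drawings: the methyl member has a methyl group on C3 where the 2-fluorophenyl member has a 2-fluorophenyl group, a benzene ring with fluorine next to its point of attachment. On the left-hand side each member is an open chain with two formal charges: minus on C3, plus on N5. C3 is bonded to N5 and to C8. N5 is double-bonded to the methylene carbon C4, and C8 is double-bonded to the methylene carbon C6. The right-hand side of each member is neutral: a five-membered ring with one nitrogen in it. The bond changes are the same for both members. The right-hand side has one bond that the left-hand side lacks: C4-C6, the new bond that closes the ring. C3-C8 rises to a double bond. N5-C4 drops to a single bond, and C8-C6 drops to a single bond. The changed group sits directly on C3 on both sides, so it stands on an atom whose bonds change. On the right-hand side C3 is a ring carbon of the new double bond, next to N5. The new bond lies further off: C3 is two bonds from C4 and two bonds from C6.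

The level B3LYP-D3(BJ)/def2-SVP and electronic energy are common to the four reaction energies; lower means more negative or less positive, and a lower member is named only where the two differ by more than 1.0 kcal/mol; both reaction energies are defined alike: the difference between the reactant and the product, each at its lowest located minimum, with the left-hand side subtracted; the same structures, those optimised in the gas phase, are used in both media. In the gas phase the reaction energy of the methyl member is -38.2 kcal/mol and that of the 2-fluorophenyl member -36.6 kcal/mol: the methyl member is lower in reaction energy by 1.6 kcal/mol. The methyl member's reaction energy in a conductor-like polarizable continuum model of toluene amounts to -37.1 kcal/mol, the 2-fluorophenyl member's to -36.1 kcal/mol; the two differ by 1.0 kcal/mol: too close to call. The difference, the 2-fluorophenyl member's reaction energy less the methyl member's, is what a formal exchange would cost or give: the 2-fluorophenyl member's reaction forwards together with the methyl member's backwards. From the gas phase to the conductor-like model of toluene, +1.1 kcal/mol is the shift of the methyl member's reaction energy and +0.5 kcal/mol that of the 2-fluorophenyl member's; that takes the difference from +1.6 kcal/mol to +1.0 kcal/mol: a change of 0.6 kcal/mol. Within the class (154 counted pairs from 112 reactions), this change of medium shifts a reaction energy by 0.8 kcal/mol and the difference within a pair by 0.4 kcal/mol, median sizes; in eight pairs out of ten the difference changes by at most 0.7 kcal/mol; a lower member is named in the gas phase in 132 pairs; in the conductor-like model of toluene that member stays lower in 125, gives way in none, and the call is too close in 7; this pair was itself counted for the class. Given a further pair from this class, the difference in the conductor-like model of toluene can be put equal to the one in the gas phase, a rule that is off by 0.7 kcal/mol or less eight times out of ten; the lower member stays the lower in 125 of 132 pairs that can be ranked; one reaction energy alone shifts by 0.8 kcal/mol in the median, at least double the 0.4 kcal/mol of a difference; the 0.7 kcal/mol reflects how the differences scatter, not how accurate the continuum model is. This pair's own difference changes by 0.6 kcal/mol between the two settings, within the rule's 0.7 kcal/mol; in the gas phase the lower reaction energy belongs to the methyl member; in the conductor-like model of toluene the call is too close.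

How often such an estimate holds was counted on some computed cases of the class; for further cases it may hold less often.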